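`CC(=O)N/[C:9](=[CH:6]\CCC[CH:1]=[CH2:3])[CH:4]=[CH2:8]`

The acetamide group sits on C9, an inner carbon of the chain that runs C6, C9, C4, C8. C6 carries a tether of three methylene groups, and that tether ends at C1, whose double bond runs out to the terminal C3. C3 and C8 are both bare methylene ends. The step as drawn is `CC(=O)N/[C:9](=[CH:6]\CCC[CH:1]=[CH2:3])[CH:4]=[CH2:8]>>CC(=O)N[C:9]1=[CH:4][CH2:8][CH2:3][C@@H:1]2CCC[C@@H:6]21`.

As drawn, from left to right, this step is an intramolecular Diels-Alder reaction.

Two bonds form, C6-C1 and C8-C3. C9-C4 rises to a double bond, while C6-C9, C4-C8 and C1-C3 each drop to a single bond. The product as drawn holds a five-membered ring fused to a six-membered ring. The two rings meet at C6-C1, and the ring fusion at the saddle point is cis.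

The forecaster reasoned that the acetamide group should make the diene electron-rich and speed the reaction, but that the bare alkene at C1 and C3 should give only a modest orbital match. It expected the short tether to hold the alkene close and remove much of the entropic cost, while the folded approach should add to the electronic barrier. The forecaster reasoned that trading two pi bonds for two sigma bonds should be strongly exothermic. It expected the lost diene conjugation and the cis-fused rings to pay a part of that back.

How high is the climb to the saddle point? Barriers are counted from the minimum at the reactant end of the path; unless something else is named they are given in electronic energy, in the gas phase, at ωB97M-V/def2-TZVP//B3LYP-D3(BJ)/def2-SVP. The calculation gives a barrier of 24.5 kcal/mol in electronic energy above the minimum at the reactant end of the path at ωB97M-V/def2-TZVP//B3LYP-D3(BJ)/def2-SVP in the gas phase. On the electronic barrier, the blind forecast of 24.0 kcal/mol for the barrier in electronic energy above the minimum at the reactant end of the path at ωB97M-V/def2-TZVP//B3LYP-D3(BJ)/def2-SVP in the gas phase was 0.5 kcal/mol too low, which counts as a hit.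

Zero-point energy comes next, with a barrier of 25.2 kcal/mol in electronic energy with zero-point energy above the minimum at the reactant end of the path at ωB97M-V/def2-TZVP//B3LYP-D3(BJ)/def2-SVP in the gas phase. Enthalpy gives a barrier of 24.0 kcal/mol in enthalpy above the minimum at the reactant end of the path at ωB97M-V/def2-TZVP//B3LYP-D3(BJ)/def2-SVP in the gas phase. The harmonic free energy comes to a barrier of 28.4 kcal/mol in free energy (harmonic, 1 atm) above the minimum at the reactant end of the path at ωB97M-V/def2-TZVP//B3LYP-D3(BJ)/def2-SVP in the gas phase. With the low modes handled after Grimme, the figure is a barrier of 27.2 kcal/mol in free energy (low modes after Grimme, 1 atm) above the minimum at the reactant end of the path at ωB97M-V/def2-TZVP//B3LYP-D3(BJ)/def2-SVP in the gas phase. The standard state of a free energy for a dissolved species is a fixed molar concentration, where a gas is quoted at a fixed pressure. That standard state gives a barrier of 28.4 kcal/mol in free energy (harmonic, 1 M) above the minimum at the reactant end of the path at ωB97M-V/def2-TZVP//B3LYP-D3(BJ)/def2-SVP in the gas phase and a barrier of 27.2 kcal/mol in free energy (low modes after Grimme, 1 M) above the minimum at the reactant end of the path at ωB97M-V/def2-TZVP//B3LYP-D3(BJ)/def2-SVP in the gas phase.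

Next comes the choice of method, with the structures left as they are. On the geometries optimised at B3LYP-D3(BJ)/def2-SVP, the saddle point's and those of the minima on both sides, the barrier in electronic energy above the minimum at the reactant end of the path in the gas phase comes to 19.6 kcal/mol at B3LYP-D3(BJ)/def2-SVP, 22.0 kcal/mol at M06-2X/6-31G(d), 24.2 kcal/mol at M06-2X/def2-TZVP, 24.9 kcal/mol at ωB97X-D/6-311+G(d,p) and 24.5 kcal/mol at ωB97M-V/def2-TZVP. Against the geometry's own level, going from B3LYP-D3(BJ)/def2-SVP to M06-2X/6-31G(d)//B3LYP-D3(BJ)/def2-SVP, in electronic energy in the gas phase, raises the barrier, counted from the minimum at the reactant end of the path, by 2.4 kcal/mol. Next, going from B3LYP-D3(BJ)/def2-SVP to M06-2X/def2-TZVP//B3LYP-D3(BJ)/def2-SVP, in electronic energy in the gas phase, raises the barrier, counted from the minimum at the reactant end of the path, by 4.5 kcal/mol. The third comparison is this: going from B3LYP-D3(BJ)/def2-SVP to ωB97X-D/6-311+G(d,p)//B3LYP-D3(BJ)/def2-SVP, in electronic energy in the gas phase, raises the barrier, counted from the minimum at the reactant end of the path, by 5.3 kcal/mol.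

The path ends at the product. The geometry's own level gives a reaction energy of -34.7 kcal/mol in electronic energy between the minima at the two ends of the path at B3LYP-D3(BJ)/def2-SVP in the gas phase. The step ends with a reaction energy of -36.7 kcal/mol in electronic energy between the minima at the two ends of the path at ωB97M-V/def2-TZVP//B3LYP-D3(BJ)/def2-SVP in the gas phase. The blind forecast of -38.0 kcal/mol for the reaction energy in electronic energy between the minima at the two ends of the path at ωB97M-V/def2-TZVP//B3LYP-D3(BJ)/def2-SVP in the gas phase was 1.3 kcal/mol too low, which counts as a hit.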